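One group separates these two reactions. Dichloroketene adds across a terminal alkyne in both, and the substituent on the inner alkyne carbon is what differs. The acetoxymethyl member is drawn as `O=[C:7]=[C:4](Cl)Cl.CC(=O)OCC[C:8]#[CH:5]>>CC(=O)OCC[C:8]1=[CH:5][C:4](Cl)(Cl)[C:7]1=O`, and the isopropoxy member as `O=[C:7]=[C:4](Cl)Cl.CC(C)OC[C:8]#[CH:5]>>CC(C)OC[C:8]1=[CH:5][C:4](Cl)(Cl)[C:7]1=O`. In the acetoxymethyl member, C8 bears a two-carbon chain ending at the oxygen of an acetate ester. In the isopropoxy member, C8 bears one methylene group attached to the oxygen of an isopropyl ether. The ketene partner is the same in both, with its two chlorines on C4, and C5 keeps its hydrogen on both sides of the reaction.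

Two bonds form in this step. C4-C5 joins the dichlorinated carbon of the ketene to the terminal alkyne carbon, and C7-C8 joins the carbonyl carbon of the ketene to the substituted alkyne carbon. Each product carries a four-membered ring. The varied group stands directly on C8, an atom that gains a bond, and next to C5, which gains one as well.

Three questions are open. What does exchanging the side chain do to the barrier? Does the transition state differ at the bond on C8, at the bond on the terminal carbon, or at both? And does the exchange alter where the step ends?

The setting, unless another is named: electronic energy, ωB97M-V/def2-TZVP//B3LYP-D3(BJ)/def2-SVP, the gas phase, with a barrier measured from the separated molecules. In the calculation, going from the acetoxymethyl member to the isopropoxy member raises the barrier in electronic energy above the separated molecules at ωB97M-V/def2-TZVP//B3LYP-D3(BJ)/def2-SVP in the gas phase by 1.1 kcal/mol, from 16.7 kcal/mol to 17.8 kcal/mol.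

The transition states come next. The bond orders are of Wiberg's kind, in the IAO basis, at B3LYP-D3(BJ)/def2-SVP. The group stands on C8. The bond to open with is C7-C8. The optimised structures have C7-C8 measuring 1.72 Å at the transition state of the acetoxymethyl member and C7-C8 measuring 1.75 Å at the transition state of the isopropoxy member. At the terminal carbon, the bond to inspect is C4-C5. Here the calculation finds that C4-C5 at the transition state of the acetoxymethyl member, 2.74 Å, is shorter than that bond at the transition state of the isopropoxy member, 2.82 Å.

How do the two forming bonds stand against each other within each member? For the two distances, C4-C5 at the transition state of the acetoxymethyl member, 2.74 Å, is longer than C7-C8, 1.72 Å, and C4-C5 at the transition state of the isopropoxy member, 2.82 Å, is longer than C7-C8, 1.75 Å. In terms of progress, C7-C8 is further along than C4-C5 at the transition state of the acetoxymethyl member, and C7-C8 is further along than C4-C5 at the transition state of the isopropoxy member. As for the position on the path, the transition state is early in both members. Across the pair, the two members are about the same in the mean share of their change in bond order that the two forming bonds have made and the synchronicity, all at the transition state.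

The end of the step remains. Computed for the two products, the reaction energy in electronic energy between the separate, relaxed molecules of the two sides at ωB97M-V/def2-TZVP//B3LYP-D3(BJ)/def2-SVP in the gas phase for the acetoxymethyl member, -56.7 kcal/mol, and that for the isopropoxy member, -56.8 kcal/mol, are about the same. The calculation at the geometry's own level has it that the barrier in electronic energy above the separated molecules at B3LYP-D3(BJ)/def2-SVP in the gas phase for the acetoxymethyl member, 8.4 kcal/mol, is lower than that for the isopropoxy member, 10.9 kcal/mol.

Which distance at the transition state goes with the lower barrier in this pair?

In this pair the lower barrier in electronic energy above the separated molecules at ωB97M-V/def2-TZVP//B3LYP-D3(BJ)/def2-SVP in the gas phase goes with the shorter C4-C5 distance at the transition state.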